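Which bonds have to be made, and which broken, between the labelled atoms of `C[C:2]#[N+:8][S-:5].CN(C)C(=O)[C:4]#[N:1]>>CN(C)C(=O)[c:4]1[s:5][n:8][c:2](C)[n:1]1`? As drawn, from left to right, this step is a 1,3-dipolar cycloaddition of a nitrile sulfide to a nitrile. You make two new bonds: C2-N1 and S5-C4. And what is gone? The drawing breaks no bond outright: C2-N8 and N1-C4 are triple bonds on the left and ring bonds on the right.

Take the left side. `C[C:2]#[N+:8][S-:5]` is the nitrile sulfide: a methyl group stands on C2, and N8 links C2 to S5. N8 has a formal positive charge, S5 a formal negative one. And the other molecule? `CN(C)C(=O)[C:4]#[N:1]` is the nitrile, with N1 at the end of the cyano group and C4 joined to the carbonyl carbon of a dimethylamide group.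

On the right stands one molecule, `C[c:2]1[n:8][s:5][c:4](C(=O)N(C)C)[n:1]1`, a five-membered ring with no formal charges. Its ring atoms run S5, N8, C2, N1, C4 and back to S5. What sits on those atoms? C2 bears the methyl group and C4 the dimethylamide group, while S5, N8 and N1 carry no substituent.

The energies are electronic, in the gas phase; reaction energies are differences between the separate, relaxed molecules of the two sides; both levels are run on one set of geometries, from B3LYP-D3(BJ)/def2-SVP. This step's reaction energy reads -54.0 kcal/mol at M06-2X/def2-TZVP and -59.3 kcal/mol at ωB97M-V/def2-TZVP; that is a shift of -5.3 kcal/mol. Within the class, over 61 counted steps, the median shift is -5.0 kcal/mol, with eight of ten between -5.6 kcal/mol and -4.2 kcal/mol; this step, one of those counted, lies inside that span. For a further step of this class, the class's rule gives its reaction energy at ωB97M-V/def2-TZVP as the one at M06-2X/def2-TZVP less 5.0 kcal/mol, usually to within 0.8 kcal/mol (how far the span above reaches from its median); such a margin covers the move from one level to the other and says nothing of the error left at the second. This step by the rule: -54.0 kcal/mol less 5.0 kcal/mol comes to -59.0 kcal/mol; the calculation at ωB97M-V/def2-TZVP has -59.3 kcal/mol; the difference, 0.3 kcal/mol, is inside the margin.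

How often such an estimate holds was counted on some computed cases of the class; for further cases it may hold less often.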